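The bonds to be made and broken are read from `COC[C:1](C)=[CH2:7].C[C:10](=[O:2])[O:6][OH:9]>>COC[C@:1]1(C)[CH2:7][O:9]1.C[C:10]([OH:2])=[O:6]`: C7-O9, C1-O9 and H9-O2 form, while O9-H9 and O9-O6 break. The step drawn here, read from left to right, is an epoxidation of an alkene by a peracid (the Prilezhaev reaction). The alkene `[CH2:7]=[C:1](C)COC` carries its double bond between C1 and C7. C7 is a terminal methylene carbon with two hydrogens. C1 bears a methyl group and a methoxymethyl group and carries no hydrogen. The peracid `C[C:10](=[O:2])[O:6][OH:9]` is peracetic acid. Its C10 bears a methyl group, a double bond to O2 and a single bond to O6. O6 is joined to O9, and O9 carries H9. Every bond change in this molecule lies along the chain of O2, C10, O6, O9 and H9. O9 is the oxygen that passes to the alkene: O9-O6 and O9-H9 break, and C7-O9 and C1-O9 are the new bonds to the two alkene carbons. C7-C1 drops to a single bond. H9 does not leave the peracid fragment: it is taken up by O2, the carbonyl oxygen of the starting peracid, and the new bond is H9-O2. Within that fragment, C10-O2 drops to a single bond and O6-C10 rises to a double bond. The methyl groups and the methoxymethyl group take part in none of these changes. The epoxide `COC[C@:1]1(C)[CH2:7][O:9]1` has a new three-membered ring of C1, C7 and O9, and C1 is drawn as a stereocentre. The second product, `C[C:10](=[O:6])[OH:2]`, is acetic acid, with the former H9 on O2 and O6 as its carbonyl oxygen. Geometries from B3LYP-D3(BJ)/def2-SVP; on them electronic energies in the gas phase, barriers from the separated molecules. Between B3LYP-D3(BJ)/def2-SVP and ωB97M-V/def2-TZVP this step's barrier moves by +11.9 kcal/mol: from 9.4 kcal/mol to 21.3 kcal/mol. Among the 149 steps of its class computed alike the median move is +12.4 kcal/mol; between +10.9 kcal/mol and +13.4 kcal/mol lie eight of ten: this step lies inside that span. The barrier at B3LYP-D3(BJ)/def2-SVP with the class's median added came within 1.5 kcal/mol of the barrier at ωB97M-V/def2-TZVP in eight of ten or more of these steps: allow for as much on a next step of the class. Tried on this step: 21.8 kcal/mol expected, 21.3 kcal/mol found at ωB97M-V/def2-TZVP: off by 0.5 kcal/mol, inside the allowance.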